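`CO[B:7](OC)[C@@H:4]1[CH:8]=[CH:6][CH:1]=[C:5]1Br`

Which bonds change in the step below, and how high is its barrier?

Ring carbon C4 carries a hydrogen and a dimethoxyboryl group, attached through boron B7, which also bears the two methoxy groups. Its ring neighbours are C5 and C8, and C5 carries a bromine. The ring is a five-membered carbon ring. C4 is its one saturated carbon, and the ring double bonds are C6-C8 and C5-C1, joined through the single bond C1-C6. The reaction as drawn is `CO[B:7](OC)[C@@H:4]1[CH:8]=[CH:6][CH:1]=[C:5]1Br>>CO[B:7](OC)[C@:5]1(Br)[CH:4]=[CH:8][CH:6]=[CH:1]1`.

The step drawn here, read from left to right, is a [1,5]-sigmatropic shift of a boryl group around a cyclopentadiene ring.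

B7 passes from C4 to the neighbouring C5: B7-C4 breaks and B7-C5 forms. Around the ring, C5-C1 drops to a single bond and C6-C8 drops to a single bond, while C4-C8 rises to a double bond and C1-C6 rises to a double bond. In the product, C5 is the saturated ring carbon, bearing the bromine and the boryl group, and C4, with its hydrogen, is a doubly bonded ring carbon.

Geometries from B3LYP-D3(BJ)/def2-SVP; on them electronic energies in the gas phase, barriers from the reactant at its lowest located minimum. From B3LYP-D3(BJ)/def2-SVP to B3LYP-D3(BJ)/def2-TZVP this step's barrier goes from 19.8 kcal/mol to 21.1 kcal/mol: by +1.3 kcal/mol. Its class, 61 steps computed alike, has a median of +0.7 kcal/mol for that change, with eight of ten from +0.3 kcal/mol to +1.1 kcal/mol: this step lies over the upper end of that span. The rule to carry over to a next step of this class computed alike: barrier at B3LYP-D3(BJ)/def2-SVP plus the class's median gives the barrier at B3LYP-D3(BJ)/def2-TZVP, within 0.4 kcal/mol for eight of ten or more of the steps counted. Taken as it is, this step's barrier at B3LYP-D3(BJ)/def2-SVP misses the one at B3LYP-D3(BJ)/def2-TZVP by 1.3 kcal/mol; with the median added the sum reads 20.5 kcal/mol and misses by 0.6 kcal/mol: outside the allowance. None of the 61 steps counted is this step.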